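Student: How high is the barrier for losing a hydrogen molecule from `CCC(=O)NC` in a single step, and what does the transition state look like?

Tutor: Let me begin where a forecaster began who saw only the drawn structures. The forecaster thought at once of the product. It pictured a three-membered ring with an exocyclic double bond as a costly thing to build. The forecaster reasoned that the reaction should therefore cost a great deal of energy, and that the transition state would come late on the way. The forecaster also held that a hydrogen molecule expelled through one cyclic array should meet a very high barrier, since the new bond between the hydrogens would have to form while the old bonds to them still persist. On the lengths, it reasoned that the bond from carbon to hydrogen would be clearly stretched, and that the bond from nitrogen to hydrogen would be stretched somewhat less. The forecaster argued that the hydrogen on nitrogen is the more acidic one and should move first.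

Now read the drawing yourself. The labelled reaction is `C[NH:5][C:4](=[O:8])[CH2:6]C>>C/[N:5]=[C:4]1\[O:8][C@@H:6]1C.[H][H]`. N5 carries H5, and C6 carries H6. N5-H5 breaks and C6-H6 breaks, and the two hydrogens join as H6-H5 forms. O8 is double-bonded to C4 in the reactant. C6-O8 forms, so a ring of C4, O8 and C6 closes. C4-O8 drops to a single bond, and C4-N5 rises to a double bond. The reacting atoms H5, N5, C4, O8, C6 and H6 make up a ring of six atoms at the transition state.

What does the geometry look like there? The starting amide has C6-H6 at 1.10 Å at the reactant end of the path and N5-H5 at 1.01 Å. At the saddle point the calculation gives H6-H5 at 0.88 Å and C6-O8 at 2.04 Å and C6-H6 at 1.86 Å and N5-H5 at 1.64 Å at the transition state. For scale, the path ends with H6-H5 at 0.77 Å at the product end of the path and C6-O8 at 1.51 Å.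

Lengths are one view, bond orders another. A word on definitions: the bond orders are of Wiberg's kind, in the IAO basis and the charges are IAO charges, at B3LYP-D3(BJ)/def2-SVP. For the two bonds to hydrogen that are given up, the bond order of C6-H6 at the transition state, 0.20, and that of N5-H5, 0.22, are about the same. For the two new bonds, the bond order of H6-H5 at the transition state, 0.66, is larger than that of C6-O8, 0.40. The calculation finds that on average the four forming and breaking bonds stand at 66% of their change in bond order at the transition state. As for the sequence, along the path H6-H5 changes before C6-O8, and along the path the bonds change in one stage.

You asked about the height. A convention comes before the number: energies are given in electronic energy at M06-2X/def2-TZVP//B3LYP-D3(BJ)/def2-SVP in the gas phase, unless something else is named, and a barrier is counted from the minimum at the reactant end of the path. The calculation gives a barrier of 109.7 kcal/mol in electronic energy above the minimum at the reactant end of the path at M06-2X/def2-TZVP//B3LYP-D3(BJ)/def2-SVP in the gas phase. For the whole step it gives a reaction energy of 70.8 kcal/mol in electronic energy between the minima at the two ends of the path at M06-2X/def2-TZVP//B3LYP-D3(BJ)/def2-SVP in the gas phase.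

That leaves the guesses, one by one. On the height: the blind forecast of 108.0 kcal/mol for the barrier in electronic energy above the minimum at the reactant end of the path at M06-2X/def2-TZVP//B3LYP-D3(BJ)/def2-SVP in the gas phase came out 1.7 kcal/mol too low, which counts as a hit. On the place of the saddle point: the blind forecast that the transition state would be late holds: this is a late transition state. On the bond from carbon: the blind forecast of 1.55 Å for C6-H6 at the transition state came out 0.31 Å too short. On the bond from nitrogen: the forecast of 1.35 Å for N5-H5 came out 0.29 Å too short.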